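`C[O:9][C:2](=[O:7])/[C:6](O)=[CH:3]/N`

Look for two bonds in this step, C3-O9 to be made and C2-O9 to be broken: `C[O:9][C:2](=[O:7])/[C:6](O)=[CH:3]/N>>C[O:9][CH:3](N)[C:6](O)=[C:2]=[O:7]`. The steps classed with this one are steps that start from one molecule, taken from two public data sets and computed anew; they share one pattern of bonds with it: a carbon-oxygen bond forms, a carbon-oxygen bond breaks, a carbon-carbon single bond becomes a double bond and a carbon-carbon double bond becomes a single bond. Membership goes by the changing bonds and by which of them share an atom, not by what else the molecule bears; the largest member has 10 non-hydrogen atoms.

What are you looking at? The reactant is a methyl ester of an unsaturated acid. C2 is the ester carbon: it bears the carbonyl oxygen O7, the methoxy oxygen O9 and C6. C6 carries a hydroxyl group and is double-bonded to C3, and C3 carries an amino group and one hydrogen. Which atom changes partners? O9 does: it takes its methyl group from C2 across to C3, the other end of the double bond. C6-C3 drops to a single bond, and C2-C6 rises to a double bond. At the saddle point, four of the five labelled atoms form a ring, and the other labelled atom lies outside it. And what is new in the product? It is a ketene, with C2 doubly bonded to both O7 and C6. C3 is now a saturated carbon bearing the methoxy group, the amino group and its hydrogen.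

Geometries from B3LYP-D3(BJ)/def2-SVP; on them electronic energies in the gas phase, barriers from the minimum at the reactant end of the path. The barrier of this step: 64.5 kcal/mol at M06-2X/def2-TZVP; 61.0 kcal/mol at ωB97M-V/def2-TZVP; the move, -3.5 kcal/mol. Eight of ten of the 302 steps of its class computed alike show a move between -4.7 kcal/mol and -2.9 kcal/mol, with a median of -3.6 kcal/mol: this step lies inside that span. Add the class's median to a barrier at M06-2X/def2-TZVP: in eight of ten or more of these steps the sum lay within 1.1 kcal/mol of the barrier at ωB97M-V/def2-TZVP; on a next step of the class allow for as much. Taken as it is, this step's barrier at M06-2X/def2-TZVP misses the one at ωB97M-V/def2-TZVP by 3.5 kcal/mol; adding the median gives 60.9 kcal/mol and leaves 0.1 kcal/mol: within the allowance. This step belongs to the 302 steps counted.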